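The forecaster thought of cost at once. I write down what it saw: `[CH3:6][OH:8].C1CC[C:3](=[O:1])C1>>[CH2:6]=[O:8].C1CC[CH:3]([OH:1])C1`. The step drawn here, read from left to right, is an uncatalysed transfer of two hydrogens from an alcohol to a carbonyl group. Partner A is `[CH3:6][OH:8]`, which bears H8, H6, C6 and O8, and partner B is `[O:1]=[C:3]1CCCC1`, which bears O1 and C3.

I read the structures before anything else. Partner B carries a ring of five atoms. H6-C6 breaks. O8-H8 breaks. H6-C3 forms. H8-O1 forms. C6-O8 rises to a double bond. C3-O1 drops to a single bond. That is six changes in one drawing, and I commit to those labels.

Now the forecaster's reasoning, from the drawing alone. The forecaster reasoned that no catalyst, metal or solvent would assist the step. It argued that the new carbonyl on C6 would be poorly stabilised next to the ring ketone. The forecaster concluded that the step should run uphill. It reasoned that an uphill step should carry its barrier on the high side. The forecaster judged that the transition state should be displaced toward the products. It expected H6 to have moved a good way toward C3. It concluded that the transition state would be late. For H8, the forecaster pictured a hydrogen in flight between the two oxygens. It expected H8 to stay closer to O8 than to O1.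

I set that aside and go to the calculation. What kind of path is it? The path runs in one stage. The saddle point carries a single imaginary frequency of 1380i cm-1.

I take H8 next. How has its old bond changed? The breaking bond starts from O8-H8 at 0.98 Å at the reactant end of the path and stands at O8-H8 at 1.25 Å at the transition state. The forecast of 1.15 Å for O8-H8 came out 0.10 Å too short, which counts as a hit.

And the new bond to O1? The optimised structure has H8-O1 at 1.14 Å. The forecast of 1.30 Å for H8-O1 came out 0.16 Å too long. The guess that H8 would stay closer to O8 than to O1 does not hold: at the transition state it is closer to O1.

Where does H6 stand? I find H6-C6 at 1.33 Å and H6-C3 at 1.35 Å.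

Lengths alone leave me short of an answer, so I move to bond orders. The bond orders are of Wiberg's kind, in the IAO basis and the charges are IAO charges, at B3LYP-D3(BJ)/def2-SVP. On the breaking side, the bond order of O8-H8 at the transition state, 0.38, is smaller than that of H6-C6, 0.48. On the forming side, the bond order of H6-C3 at the transition state, 0.45, and that of H8-O1, 0.50, are about the same. How far has each pair come? At the transition state, H6-C6 and H6-C3 are about equally far along. At the transition state, H8-O1 and O8-H8 are about equally far along. Over the whole set, the four forming and breaking bonds have made 53% of their change in bond order on average at the transition state, and the saddle point has a synchronicity of 0.95 at the transition state. The blind forecast that the transition state would be late does not hold: the transition state is central.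

Does charge pass between the partners? Partner A has given up 0.17 e of charge at the transition state, and partner B has taken up 0.17 e of charge at the transition state. I check one atom. C3 goes from a charge of 0.39 e on C3 at the reactant end of the path to a charge of 0.27 e on C3 at the transition state. How do the frontier orbitals line up? The gap from the HOMO of partner B to the LUMO of partner A at B3LYP-D3(BJ)/def2-SVP, 8.0 eV, is larger than the gap from the HOMO of partner A to the LUMO of partner B at B3LYP-D3(BJ)/def2-SVP, 6.7 eV.

Now the energies. Unless something else is named, an energy here is an electronic energy at ωB97M-V/def2-TZVP on geometries from B3LYP-D3(BJ)/def2-SVP in the gas phase, and a barrier is counted from the separated molecules. What does it cost to bend each partner? On one side the bill is 55.2 kcal/mol of electronic energy to distort partner A into its transition-state shape at B3LYP-D3(BJ)/def2-SVP in the gas phase. On the other it is 18.3 kcal/mol of electronic energy to distort partner B into its transition-state shape at B3LYP-D3(BJ)/def2-SVP in the gas phase. The bent partners then meet with an electronic interaction energy of -47.7 kcal/mol between the two distorted partners at the transition state at B3LYP-D3(BJ)/def2-SVP in the gas phase. I also want the balance of the two sides. Here it is a 12.0 kcal/mol reaction energy in electronic energy between the separate, relaxed molecules of the two sides at ωB97M-V/def2-TZVP//B3LYP-D3(BJ)/def2-SVP in the gas phase.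

How high is the climb? My first figure is a 25.9 kcal/mol barrier in electronic energy above the separated molecules at B3LYP-D3(BJ)/def2-SVP in the gas phase. The figure I commit to is a 34.7 kcal/mol barrier in electronic energy above the separated molecules at ωB97M-V/def2-TZVP//B3LYP-D3(BJ)/def2-SVP in the gas phase. The blind forecast of 47.0 kcal/mol for the barrier in electronic energy above the separated molecules at ωB97M-V/def2-TZVP//B3LYP-D3(BJ)/def2-SVP in the gas phase came out 12.3 kcal/mol too high.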